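Start with the reaction as drawn, and read off which groups sit on the reacting atoms: `CC(C)C[C:3](=O)[O:1]/[C:8](C)=[N:4]/C>>CC(C)C[C:3](=O)[N:4](C)[C:8](C)=[O:1]`. As drawn, from left to right, this step is a Mumm rearrangement. What do you see on the left? You see one open-chain molecule with no ring anywhere in it. Take C3 to begin with. It is a carbonyl carbon: it has a double bond to an oxygen that carries no label, a single bond to O1, and an isobutyl group as its third substituent. What about O1? It has two neighbours, C3 and C8, and so it bridges the two carbon centres. C8 bears a methyl group, and its double bond goes to N4. N4 in turn carries a methyl group of its own. Now ask how far apart the two atoms of the new bond stand on the left. You have to walk from N4 through C8 and O1 to reach C3, so these two atoms are not bonded in the reactant. Which bonds change, then? N4-C3 forms and O1-C3 breaks, so the acyl group on C3 passes from oxygen to nitrogen. C8-O1 rises to a double bond, and C8-N4 drops to a single bond. And what stays as it was? The isobutyl group and both methyl groups keep all their bonds, and no atom enters or leaves, so the two sides are isomers. What is new on the right? N4 now bears three carbons, namely its methyl group, C3 and C8, and O1 is the carbonyl oxygen on C8, so two carbonyl groups flank N4. Both barriers are electronic energies in the gas phase, counted from the reactant at its lowest located minimum, on geometries from B3LYP-D3(BJ)/def2-SVP. Between B3LYP-D3(BJ)/def2-SVP and B3LYP-D3(BJ)/def2-TZVP this step's barrier moves by -0.5 kcal/mol: from 18.7 kcal/mol to 18.2 kcal/mol. Of its class 39 steps are computed alike: for them that move has a median of 0.0 kcal/mol, and eight of ten lie between -0.5 kcal/mol and +0.5 kcal/mol: this step lies at the lower edge of that span. Between B3LYP-D3(BJ)/def2-SVP and B3LYP-D3(BJ)/def2-TZVP the class's median move is small, 0.0 kcal/mol: on a next step of this class computed alike it is the allowance that counts: 0.5 kcal/mol around the barrier at B3LYP-D3(BJ)/def2-SVP with the median added, as in eight of ten or more of these steps. For this step too the sum came within the allowance: 18.7 kcal/mol, 0.5 kcal/mol from its barrier at B3LYP-D3(BJ)/def2-TZVP.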